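`CC(C)(C)[N+:6](=[CH2:1])[O-:7].C[CH:3]=[CH2:5]`

Look first at what sits on the atoms that are going to react. N6 carries a tert-butyl group and a formal positive charge, O7 next to it carries the formal negative charge, and C1 is a methylene end on N6. In the partner, C3 carries a methyl group and C5 is the methylene end of the double bond. Here is the step as drawn: `CC(C)(C)[N+:6](=[CH2:1])[O-:7].C[CH:3]=[CH2:5]>>CC(C)(C)[N:6]1[CH2:1][C@H:3](C)[CH2:5][O:7]1`. The step drawn here, read from left to right, is a 1,3-dipolar cycloaddition of a nitrone to an alkene.

Which bonds must change? C1-C3 forms and O7-C5 forms, two new bonds. C1-N6 drops to a single bond, and C3-C5 drops to a single bond. What do you get from that? The product as drawn holds a ring of five atoms, running N6, C1, C3, C5, O7, with the tert-butyl group still on N6 and the methyl group still on C3.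

Now to the path between the two sides. At the saddle point the reacting atoms form a ring of five atoms, and the shape is exo. Where do the geometries come from? The saddle point and the minima on both sides were optimised at B3LYP-D3(BJ)/def2-SVP, and every other level you meet here is a single point on those geometries. That leaves you with open questions. How high is the barrier at each level? What reaction energy does each level give? And how far does each level stand from the geometry's own?

The setting, unless another is named: electronic energy, B3LYP-D3(BJ)/def2-SVP, the gas phase, with a barrier measured from the separated molecules. For the barrier, then, in the calculation one set of structures, the saddle point and the minima on both sides as optimised at B3LYP-D3(BJ)/def2-SVP, gives a barrier in electronic energy above the separated molecules in the gas phase of 10.3 kcal/mol at B3LYP-D3(BJ)/def2-SVP, 17.8 kcal/mol at B3LYP/def2-SVP, 9.8 kcal/mol at B3LYP-D3(BJ)/6-31G(d), 14.8 kcal/mol at B3LYP-D3(BJ)/def2-TZVP and 12.4 kcal/mol at ωB97X-D/def2-SVP.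

Now the reaction energies. Start with the geometry's own level, which assigns this step a -28.5 kcal/mol reaction energy between the separate, relaxed molecules of the two sides, in electronic energy at B3LYP-D3(BJ)/def2-SVP in the gas phase. The same optimised structures yield a -22.4 kcal/mol reaction energy between the separate, relaxed molecules of the two sides, in electronic energy at B3LYP/def2-SVP//B3LYP-D3(BJ)/def2-SVP in the gas phase. Next come two other basis sets, with a -30.3 kcal/mol reaction energy between the separate, relaxed molecules of the two sides, in electronic energy at B3LYP-D3(BJ)/6-31G(d)//B3LYP-D3(BJ)/def2-SVP in the gas phase, and then a -21.9 kcal/mol reaction energy between the separate, relaxed molecules of the two sides, in electronic energy at B3LYP-D3(BJ)/def2-TZVP//B3LYP-D3(BJ)/def2-SVP in the gas phase. Another functional closes the series, with a -35.1 kcal/mol reaction energy between the separate, relaxed molecules of the two sides, in electronic energy at ωB97X-D/def2-SVP//B3LYP-D3(BJ)/def2-SVP in the gas phase.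

Back to the barrier, and to each level set beside the geometry's own. What does the dispersion term do at this saddle point? At B3LYP-D3(BJ)/def2-SVP, in electronic energy, the D3(BJ) dispersion term lowers the barrier, counted from the separated molecules, by 7.5 kcal/mol. What of the two other basis sets? Set against B3LYP-D3(BJ)/def2-SVP, B3LYP-D3(BJ)/6-31G(d)//B3LYP-D3(BJ)/def2-SVP moves the barrier, counted from the separated molecules, by 0.5 kcal/mol: the two values count as about the same; both barriers are in electronic energy in the gas phase. For the second of them, set against B3LYP-D3(BJ)/def2-SVP, B3LYP-D3(BJ)/def2-TZVP//B3LYP-D3(BJ)/def2-SVP raises the barrier, counted from the separated molecules, by 4.5 kcal/mol; both barriers are in electronic energy in the gas phase. And the other functional? Set against B3LYP-D3(BJ)/def2-SVP, ωB97X-D/def2-SVP//B3LYP-D3(BJ)/def2-SVP raises the barrier, counted from the separated molecules, by 2.1 kcal/mol; both barriers are in electronic energy in the gas phase.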